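Here is the step on the board: `[cH:6]1[c:4]([O:10][C:7](C)([CH:3]=[CH2:9])C)ncc2[c:1]1cc(OC)c(c2)OCC>>c1(c[c:1]2[C@@H:6]([CH2:9][CH:3]=[C:7](C)C)[C:4](=[O:10])N=Cc2cc1OCC)OC`. The forecaster thought that a tertiary allylic C7 would hold its oxygen weakly.

Now read the drawing with me. O10 joins C4 of the nitrogen ring to C7, and C7 carries two methyl groups and the vinyl group of C3 and C9. Between the two drawings, C9-C6 forms and C7-O10 breaks. O10-C4 rises to a double bond, and so does C3-C7. C9-C3 drops to a single bond, and so does C4-C6.

As drawn, the step is the Claisen rearrangement of an allyl aryl ether.

What height should you put on the barrier from the structures alone? The forecaster argued that the two methyl groups and the vinyl unit would stabilize positive character at C7. It reasoned that the more substituted alkene in the product would help as well. The forecaster thought O10 would leave as an amide-like fragment with the ring nitrogen sharing the charge. That should make a better leaving partner than a phenoxide. The forecaster judged that little would be lost on dearomatizing the nitrogen ring, since the benzo ring should stay intact in the product. It concluded that these three features should pull the barrier down.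

And the transition state? The forecaster pictured a dissociative transition state. It reasoned that the weakened bond at C7 should be well stretched. The forecaster assumed a step close to thermoneutral or mildly exothermic. So C9-C6 should be long too, slightly longer than C7-O10.

Now to the calculation. The source of the coordinates and energies is OrbMol v2, a neural network potential. Barriers start from the minimum on the reactant side, as gas-phase electronic energy.

How high is it, then? The reactant faces a barrier that comes to 32.2 kcal/mol. The blind guess of 26.0 kcal/mol for the barrier came out 6.2 kcal/mol too low. And the energy of the step as a whole? The step comes with a -0.5 kcal/mol reaction energy between the path's two minima. The path was followed from a single initial conformer.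

How far have the bonds changed at the saddle point? GFN2-xTB supplied the Wiberg bond orders. For the two bonds drawn as forming and breaking, you read C9-C6 with a bond order of 0.32 in the transition structure and C7-O10 with a bond order of 0.29. Around the ring, you find C4-C6 with a bond order of 1.23, C6-C1 with a bond order of 1.20 and O10-C4 with a bond order of 1.44. On the allyl side, you find C3-C7 with a bond order of 1.37 and C9-C3 with a bond order of 1.52.

Now the lengths, beginning with the bond that breaks. Compare C7-O10 at 1.45 Å at the path's reactant end with C7-O10 measuring 2.07 Å at the transition state. The guess of 2.35 Å for C7-O10 ended up 0.28 Å too long.

And the bond that forms? Set C9-C6 at 1.55 Å at the end of the path beside a C9-C6 distance of 2.21 Å at the saddle. The forecast of 2.42 Å for C9-C6 was 0.21 Å too long. The potential approximates ωB97M-V/def2-TZVPD. A correction fitted to DFT on like steps lowered the energy of the saddle point by three tenths of a kcal/mol.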